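`C=[C:7]([C:9]#N)[C:6]1(C)C[NH:2]1`

How do I read this step from its structures, and what does its barrier tell me about a further step of the same sort?

The bonds change in a ring of four reacting atoms at the saddle point, N2, C6, C7 and C9, in the reaction `C=[C:7]([C:9]#N)[C:6]1(C)C[NH:2]1>>C=[C:7]=[C:6](C)C[NH:2][C:9]#N`. This step is classed by the bonds that change in it: a carbon-nitrogen bond forms, a carbon-carbon bond breaks, a carbon-nitrogen bond breaks and a carbon-carbon single bond becomes a double bond; the other members are steps that start from one molecule, taken from two public data sets and computed anew, that share this pattern. For the class it counts which bonds change and which of them share an atom, nothing else in the molecule; no member has more than 10 non-hydrogen atoms.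

The reactant is a three-membered ring of the nitrogen N2, the quaternary carbon C6 and a methylene carbon, and N2 carries one hydrogen. Outside the ring, C6 bears a methyl group and C7. C7 is an alkene carbon, double-bonded to a terminal methylene group and single-bonded to C9, the carbon of the cyano group. The drawing has no bond between N2 and C9: the two atoms are joined through C6 and C7.

Between reactant and product, N2-C9 forms, a new bond from the ring nitrogen to the cyano carbon. C7-C9 breaks, which takes the cyano group off C7. C6-N2 breaks, which opens the three-membered ring. C6-C7 rises to a double bond.

The product is an open-chain allene. C7 now bears two double bonds, one to C6 and one to the terminal methylene group; C6 bears its double bond, the methyl group and the methylene carbon that links it to N2; and N2 bears the cyano group.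

In this class one molecule passes through the saddle point; level, geometries and harmonic frequencies: B3LYP-D3(BJ)/def2-SVP; an ideal gas, 298.15 K, 1 atm; barriers count from the minimum at the reactant end of the path. Zero-point energy, thermal enthalpy and entropy all change on the way up; the first two changes, and minus the temperature times the third, make the electronic barrier a free energy of activation. In free energy the barrier of this step reads 63.1 kcal/mol, in electronic energy 65.2 kcal/mol: they differ by the correction, -2.1 kcal/mol. Four in five of 387 counted steps of the class show a correction from -3.4 kcal/mol to -0.8 kcal/mol, median -1.9 kcal/mol; this step's correction lies inside that range. On a further step of the class take 1.9 kcal/mol off the electronic barrier and keep a margin of 1.5 kcal/mol: that held in at least four of five counted steps. The rule's answer for this step is 63.3 kcal/mol, the calculated barrier 63.1 kcal/mol; they part by 0.2 kcal/mol: inside the margin.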